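Of the bonds to be made and broken in `C[C:7]1=[CH:8][C:4](=O)[C@@H:2]1C1OCCO1>>C/[C:7]([CH:8]=[C:4]=O)=[CH:2]\C1OCCO1`, C4-C2 is the one that breaks, and no atom pair that is unbonded in the reactant is joined in the product. The reactant is a four-membered carbon ring made up of C2, C4, C8 and C7. C4 is a ketone carbon, doubly bonded to its oxygen and joined to C2 and C8. C8 carries one hydrogen and is doubly bonded to C7, which bears a methyl group. C2 is the stereogenic ring carbon: it carries one hydrogen and a dioxolane ring, a five-membered ring with two oxygen atoms, attached through the carbon between those oxygens. Cleavage of C4-C2 opens the four-membered ring to a chain. C8-C7 drops to a single bond, while C7-C2 rises to a double bond and C4-C8 rises to a double bond. The product is a ketene: C4 now bears C8 and its oxygen, through two adjacent double bonds, and C2, no longer stereogenic, is an alkene carbon doubly bonded to C7.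

A card (a summary in numbers, counted over reactions of one class) of this reaction's class rests on 33 reactions that we have computed ourselves; each is, as drawn, an electrocyclic ring opening of a cyclobutenone to a vinylketene; without exception they start from a cyclobutenone with one group or two groups at position 4 and a substituted alkyl group at position 2, 3 or 4; of each the card counts the path that forms the new stereogenic double bond in the (E) form. At ωB97M-V/def2-TZVP//B3LYP-D3(BJ)/def2-SVP in the gas phase, all energies are electronic; a barrier counts from the minimum at the reactant end of the path. The barriers on the card centre on a median of 28.2 kcal/mol and, for eight of ten, stay between 26.1 kcal/mol and 30.9 kcal/mol. With each member left out in turn, the median of the others misses its barrier by 1.8 kcal/mol on the mean and comes within two kcal/mol for 67% of them. Left out in its turn, this reaction is given 28.3 kcal/mol. Calculated, this reaction's barrier is 28.0 kcal/mol. Held against the range that eight in ten of the card's barriers fill, this barrier lies inside it. The estimate missed by 0.3 kcal/mol, too high; that is smaller than the card's mean error of 1.8 kcal/mol. At the saddle point, the card has C4-C2 between 2.08 Å and 2.17 Å in eight of ten reactions and estimates 2.13 Å; calculated: 2.13 Å.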